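Start with what sits at the reacting atoms, and take `F[c:6]1nc[cH:8][n:4][n:3]1` as your first molecule, a six-membered triazine ring. You find fluorine on C6, whose ring neighbours are N3 and an unlabelled ring nitrogen, while C8 carries hydrogen and has N4 and an unlabelled ring carbon as neighbours. N3 and N4 are bonded to each other. What about the partner, `[CH:5]#[C:7]Cc1cccc(OC)c1`? It is a terminal alkyne: C5 carries hydrogen, and C7 carries a methylene group, which links it to a benzene ring with a methoxy group in the meta position. Written out with its labels, the step is `F[c:6]1nc[cH:8][n:4][n:3]1.COc1cccc(C[C:7]#[CH:5])c1>>COc1cccc(C[c:7]2[cH:8]cn[c:6](F)[cH:5]2)c1.[N:4]#[N:3]`. The step drawn here, read from left to right, is a Diels-Alder reaction of a triazine or pyridazine with an alkyne in which dinitrogen leaves in the same kinetic step. From the saddle point the path followed at this level leads down to the aromatic ring and dinitrogen; at the bicyclic adduct's geometry, far below the saddle point, it crosses a nearly flat shelf, falling only a little, without stopping at a minimum: on this path cycloaddition and loss of dinitrogen are one step. Which bonds change, then? You can read four of them off the labels. C6-C5 forms and C8-C7 forms, so the hydrogen-bearing end of the alkyne meets the carbon with fluorine, and the end with the methylene group meets the carbon with hydrogen. C6-N3 breaks and N4-C8 breaks, so N3 and N4 leave the ring as `N#N`, with a triple bond between them. Besides these changes, the C5-C7 triple bond becomes an aromatic bond. And what is new in `COc1cccc(C[c:7]2[cH:8]cn[c:6](F)[cH:5]2)c1`? It has a pyridine ring, in which C5 and C7 now stand between C6 and C8: C6 bears fluorine, C5 hydrogen, C7 the methylene group and C8 hydrogen. Both barriers are electronic energies in the gas phase, counted from the separated molecules, on geometries from B3LYP-D3(BJ)/def2-SVP. -0.7 kcal/mol: by so much this step's barrier moves from M06-2X/def2-TZVP, 20.9 kcal/mol, to ωB97M-V/def2-TZVP, 20.2 kcal/mol. The 296 steps of its class computed alike show -0.5 kcal/mol in the median for that change, eight of ten between -1.0 kcal/mol and -0.1 kcal/mol: this step lies inside that span. The class's median move, -0.5 kcal/mol, is slight, and the allowance is what counts; for a next step computed alike, put the ωB97M-V/def2-TZVP barrier at the M06-2X/def2-TZVP barrier plus the class's median, allowance 0.5 kcal/mol: no fewer than eight of ten counted steps lay within the allowance. With nothing added this step's barriers at M06-2X/def2-TZVP and at ωB97M-V/def2-TZVP lie 0.7 kcal/mol apart; the sum comes to 20.4 kcal/mol with the median, 0.2 kcal/mol away: within the allowance. This step is itself among the 296 steps counted.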